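Look at the ring of five reacting atoms in `C[C:7](=[CH2:4])[CH2:5][O:6][S@:1](=O)C1OCCO1>>C[C:7]([CH2:4][S:1](=O)(C1OCCO1)=[O:6])=[CH2:5]`: S1, O6, C5, C7 and C4. On the left, sulfur S1 is drawn as a stereocentre. It carries one doubly bonded oxygen, a carbon of a five-membered ring with two oxygens in it, and O6. From O6 the chain runs to the methylene carbon C5 and on to C7, which bears a methyl group and a double bond to the end carbon C4. On the right, the ring with its two oxygens is still on S1, and the allyl chain hangs from sulfur by its other end. C4-S1 forms and C5-O6 breaks. C4-C7 drops to a single bond, while C7-C5 rises to a double bond and O6-S1 rises to a double bond. As drawn, from left to right, this step is a [2,3] rearrangement of an allyl sulfinate to an allyl sulfone.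

A chemist reading this wants to know a few things. How high is the saddle point between these two structures? Does that figure stay put when the energy method changes and the structures stay as they are? Does a surrounding medium move it? Where does the step end up?

A figure needs its terms stated, and here they are: unless something else is named, barriers are counted from the reactant at its lowest located minimum and given in electronic energy, in the gas phase, at ωB97M-V/def2-TZVP//B3LYP-D3(BJ)/def2-SVP. For this rearrangement, the calculation finds a 37.7 kcal/mol barrier at ωB97M-V/def2-TZVP//B3LYP-D3(BJ)/def2-SVP in the gas phase, in electronic energy, above the reactant at its lowest located minimum.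

That same saddle point carries other figures under other methods, and the barrier in electronic energy above the reactant at its lowest located minimum in the gas phase, always with the saddle point and the minima on both sides as optimised at B3LYP-D3(BJ)/def2-SVP, comes to 35.7 kcal/mol at B3LYP-D3(BJ)/def2-SVP, 39.6 kcal/mol at ωB97X-D/6-311+G(d,p), 36.1 kcal/mol at ωB97X-D/def2-TZVP and 37.7 kcal/mol at ωB97M-V/def2-TZVP. Start from the method that supplied the structures: going from B3LYP-D3(BJ)/def2-SVP to ωB97X-D/6-311+G(d,p)//B3LYP-D3(BJ)/def2-SVP, in electronic energy in the gas phase, raises the barrier, counted from the reactant at its lowest located minimum, by 3.9 kcal/mol. The second comparison runs from that same starting method: going from B3LYP-D3(BJ)/def2-SVP to ωB97X-D/def2-TZVP//B3LYP-D3(BJ)/def2-SVP, in electronic energy in the gas phase, moves the barrier, counted from the reactant at its lowest located minimum, by 0.4 kcal/mol: the two values count as about the same.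

Solvent comes last, with two media and two continuum models for each. In the first medium, at B3LYP-D3(BJ)/def2-SVP, in electronic energy, a conductor-like polarizable continuum model of acetonitrile in place of the gas phase lowers the barrier, counted from the reactant at its lowest located minimum, by 3.6 kcal/mol. The other model of that medium gives its own figure: at B3LYP-D3(BJ)/def2-SVP, in electronic energy, the SMD (solvation model based on density) continuum model of acetonitrile in place of the gas phase lowers the barrier, counted from the reactant at its lowest located minimum, by 2.9 kcal/mol. Turning to the second medium, at B3LYP-D3(BJ)/def2-SVP, in electronic energy, a conductor-like polarizable continuum model of toluene in place of the gas phase lowers the barrier, counted from the reactant at its lowest located minimum, by 2.0 kcal/mol. The remaining model completes the set: at B3LYP-D3(BJ)/def2-SVP, in electronic energy, the SMD (solvation model based on density) continuum model of toluene in place of the gas phase lowers the barrier, counted from the reactant at its lowest located minimum, by 1.4 kcal/mol.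

Where does the step lead? The step has a -9.8 kcal/mol reaction energy at ωB97M-V/def2-TZVP//B3LYP-D3(BJ)/def2-SVP in the gas phase, in electronic energy, between the minima at the two ends of the path. The step also has a 3.1 kcal/mol reaction energy at B3LYP-D3(BJ)/def2-SVP in the gas phase, in electronic energy, between the minima at the two ends of the path.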